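I start with the drawing of `C/N=[CH:4]\[NH:3]/[C:7](N)=[N:1]/O`. C4 is a formamidine carbon: one hydrogen, a double bond to a nitrogen that carries a methyl group, a single bond to N3. N3 bears a hydrogen and links C4 to C7. C7 holds an amino group and a double bond to N1. N1 carries a hydroxyl group.

Now the product, `[H]/[N:3]=[C:7](\N)[N:1](O)/[CH:4]=N\C`. C4 sits on N1 there. N3 keeps its hydrogen and is doubly bonded to C7. I read off the changes. C4-N1 forms. N3-C4 breaks. N3-C7 rises to a double bond. C7-N1 drops to a single bond. So the whole methyl-bearing imine carbon unit moves from one nitrogen of C7 to the other.

Which atoms take part at the saddle point? C4, N3, C7 and N1. They form a ring of four atoms there.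

Now I need energies, and a convention for them. I fix it once: unless something else is named, an energy here is an electronic energy at B3LYP-D3(BJ)/def2-SVP in the gas phase, and a barrier is counted from the minimum at the reactant end of the path. The saddle point and the minima on both sides were optimised at B3LYP-D3(BJ)/def2-SVP; every other level is a single point on those structures.

How high is the climb where the structures were found? The calculation gives a 46.6 kcal/mol barrier in electronic energy above the minimum at the reactant end of the path at B3LYP-D3(BJ)/def2-SVP in the gas phase. Where does the product end lie? The calculation gives a reaction energy in electronic energy between the minima at the two ends of the path at B3LYP-D3(BJ)/def2-SVP in the gas phase that comes to 5.8 kcal/mol.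

How much does the number move at another level? I go through the other levels one by one. For the migration of C4 the calculation gives a 49.1 kcal/mol barrier in electronic energy above the minimum at the reactant end of the path at M06-2X/def2-TZVP//B3LYP-D3(BJ)/def2-SVP in the gas phase. As for the shift, in electronic energy in the gas phase, the change from B3LYP-D3(BJ)/def2-SVP to M06-2X/def2-TZVP//B3LYP-D3(BJ)/def2-SVP raises the barrier, counted from the minimum at the reactant end of the path, by 2.5 kcal/mol. Between the ends it gives a reaction energy in electronic energy between the minima at the two ends of the path at M06-2X/def2-TZVP//B3LYP-D3(BJ)/def2-SVP in the gas phase that comes to 5.7 kcal/mol.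

One level is left. Here the calculation gives a 47.7 kcal/mol barrier in electronic energy above the minimum at the reactant end of the path at ωB97M-V/def2-TZVP//B3LYP-D3(BJ)/def2-SVP in the gas phase. Between the ends it gives a reaction energy in electronic energy between the minima at the two ends of the path at ωB97M-V/def2-TZVP//B3LYP-D3(BJ)/def2-SVP in the gas phase that comes to 6.1 kcal/mol. As for the shift of this barrier, in electronic energy in the gas phase, the change from B3LYP-D3(BJ)/def2-SVP to ωB97M-V/def2-TZVP//B3LYP-D3(BJ)/def2-SVP raises the barrier, counted from the minimum at the reactant end of the path, by 1.1 kcal/mol.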